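Where does the saddle point of this step lie relative to the two separated molecules? The answer has to be built up from the structures, and the step as drawn is `FC(F)[C:3]#[N+:4][S-:8].C/[N:9]=[CH:2]/CCC#N>>C[N:9]1[C:3](C(F)F)=[N:4][S:8][C@@H:2]1CCC#N`. As drawn, from left to right, this step is a 1,3-dipolar cycloaddition of a nitrile sulfide to an imine. Of the two molecules, partner A is `FC(F)[C:3]#[N+:4][S-:8]`, which bears C3, N4 and S8, and partner B is `C/[N:9]=[CH:2]/CCC#N`, which bears C2 and N9.

Start with the drawing. Partner A has a formal positive charge on N4 and a formal negative charge on S8, and the difluoromethyl group sits on C3. In partner B, N9 carries a methyl group, while C2 carries a hydrogen and a chain of two methylene groups that ends in the cyano group. Two bonds form: C3-N9 and S8-C2. The product holds a five-membered ring. N9-C2 drops to a single bond, and C3-N4 is drawn triple on the left and double on the right.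

Several questions are open at this stage. How long are the new bonds at the saddle point, and how far has each come? Which partner supplies electrons? What does it cost to bend each partner into shape?

The optimised saddle point, with a single imaginary frequency of 278i cm-1, has C3-N9 at 2.03 Å and S8-C2 at 2.94 Å at the transition state. In the product, the same two bonds appear as C3-N9 measuring 1.39 Å at the product end of the path and S8-C2 measuring 1.86 Å. Lengths give one view of progress, and bond orders give another; here, bond orders are Wiberg bond orders in the IAO basis and charges are IAO charges, at B3LYP-D3(BJ)/def2-SVP. The saddle point carries a bond order of 0.32 for C3-N9 at the transition state and a bond order of 0.16 for S8-C2. For the two bonds between atoms joined from the start, it carries a bond order of 2.20 for C3-N4 and a bond order of 1.74 for N9-C2. On the scale from reactants to product, C3-N9 has covered 28% of the way to its product bond order, and S8-C2 has covered 16% of the way to its product bond order. On average the two forming bonds stand at 22% of their change in bond order, and this is an early transition state.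

Now the direction of electron flow. Partner B has given up 0.11 e of charge at the transition state, and partner A has taken up 0.11 e of charge at the transition state.

Energies enter next, and unless something else is named, barriers are counted from the separated molecules and given in electronic energy, in the gas phase, at ωB97M-V/def2-TZVP//B3LYP-D3(BJ)/def2-SVP. Which pair of orbitals stands closer? On this point, the gap from the HOMO of partner B to the LUMO of partner A at B3LYP-D3(BJ)/def2-SVP, 5.7 eV, is smaller than the gap from the HOMO of partner A to the LUMO of partner B at B3LYP-D3(BJ)/def2-SVP, 6.3 eV. Then there is the price of reshaping the partners, where the electronic distortion energy of partner B at B3LYP-D3(BJ)/def2-SVP in the gas phase, 5.2 kcal/mol, is smaller than that of partner A, 13.1 kcal/mol. Set against that cost is an electronic interaction energy of -23.7 kcal/mol between the two distorted partners at the transition state at B3LYP-D3(BJ)/def2-SVP in the gas phase.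

The opening question can now be answered. For the saddle point, the calculation arrives at a barrier that comes to -0.9 kcal/mol above the separated molecules, in electronic energy at ωB97M-V/def2-TZVP//B3LYP-D3(BJ)/def2-SVP in the gas phase. Beside that figure, the path has a barrier that comes to 11.1 kcal/mol above the complex of the two partners, in electronic energy at ωB97M-V/def2-TZVP//B3LYP-D3(BJ)/def2-SVP in the gas phase. The separated molecules first bind to a complex that lies 12.0 kcal/mol below them; the saddle point lies above that complex and below the separated molecules: hence the minus sign. Where does the step end? Its two sides are separated by a reaction energy of -56.3 kcal/mol between the separate, relaxed molecules of the two sides, in electronic energy at ωB97M-V/def2-TZVP//B3LYP-D3(BJ)/def2-SVP in the gas phase.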